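`CS/[CH:6]=[CH:8]/[CH:4]=[CH2:5].COC(=O)OC[CH:2]=[O:7]`

The ring in which the bonds change has six atoms, C2, C6, C8, C4, C5 and O7, and their labels stand in the reaction as drawn: `CS/[CH:6]=[CH:8]/[CH:4]=[CH2:5].COC(=O)OC[CH:2]=[O:7]>>COC(=O)OC[C@@H:2]1[C@H:6](SC)[CH:8]=[CH:4][CH2:5][O:7]1`. As drawn, from left to right, this step is a hetero-Diels-Alder reaction of a diene with a heterodienophile.

What must be known before anything else? Which atoms are joined. In `[CH2:5]=[CH:4]/[CH:8]=[CH:6]/SC`, C6 carries the sulfur and C5 is the methylene end. In `COC(=O)OC[CH:2]=[O:7]`, C2 and O7 make up the aldehyde group, and C2 carries the arm with the carbonate. Two bonds form, C6-C2 and C5-O7. C2-O7, C6-C8 and C4-C5 each drop to a single bond, and C8-C4 rises to a double bond. The product, `COC(=O)OC[C@H:2]1[O:7][CH2:5][CH:4]=[CH:8][C@H:6]1SC`, is a six-membered ring with one oxygen in it, the sulfur group on C6 and the carbonate arm on C2. The transition state is endo.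

How high is the barrier, then? A careful reader asks what that word refers to. Its value depends on the kind of energy, the zero it is counted from, the level and the medium. So these come first: the level is ωB97M-V/def2-TZVP//B3LYP-D3(BJ)/def2-SVP in the gas phase, the energies are given in electronic energy and a barrier is counted from the separated molecules, unless something else is named. On that footing the calculation gives a 22.7 kcal/mol barrier at ωB97M-V/def2-TZVP//B3LYP-D3(BJ)/def2-SVP in the gas phase, in electronic energy, above the separated molecules.

Is this the quantity to quote? The next kind of energy brings a 25.6 kcal/mol barrier at ωB97M-V/def2-TZVP//B3LYP-D3(BJ)/def2-SVP in the gas phase, in electronic energy with zero-point energy, above the separated molecules. One rung on stands a 24.3 kcal/mol barrier at ωB97M-V/def2-TZVP//B3LYP-D3(BJ)/def2-SVP in the gas phase, in enthalpy, above the separated molecules. The free energy of activation is the difference in Gibbs free energy between the transition state and the starting state, at a stated temperature and standard state. For this step the value is a 41.0 kcal/mol barrier at ωB97M-V/def2-TZVP//B3LYP-D3(BJ)/def2-SVP in the gas phase, in free energy (harmonic, 1 atm), above the separated molecules. What hangs on the low modes? Their treatment after Grimme turns that figure into a 41.1 kcal/mol barrier at ωB97M-V/def2-TZVP//B3LYP-D3(BJ)/def2-SVP in the gas phase, in free energy (low modes after Grimme, 1 atm), above the separated molecules. And what hangs on the standard state? The harmonic figure becomes a 39.1 kcal/mol barrier at ωB97M-V/def2-TZVP//B3LYP-D3(BJ)/def2-SVP in the gas phase, in free energy (harmonic, 1 M), above the separated molecules. The figure with treated low modes becomes a 39.2 kcal/mol barrier at ωB97M-V/def2-TZVP//B3LYP-D3(BJ)/def2-SVP in the gas phase, in free energy (low modes after Grimme, 1 M), above the separated molecules.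

Does the number depend on the method, with the geometries kept? The barrier in electronic energy above the separated molecules in the gas phase, always with the saddle point and the minima on both sides as optimised at B3LYP-D3(BJ)/def2-SVP, comes to 16.2 kcal/mol at B3LYP-D3(BJ)/def2-SVP, 19.6 kcal/mol at M06-2X/6-311+G(d,p), 17.3 kcal/mol at M06-2X/6-31G(d) and 22.7 kcal/mol at ωB97M-V/def2-TZVP. Taken one at a time, in electronic energy in the gas phase, the change from B3LYP-D3(BJ)/def2-SVP to M06-2X/6-311+G(d,p)//B3LYP-D3(BJ)/def2-SVP raises the barrier, counted from the separated molecules, by 3.4 kcal/mol, and in electronic energy in the gas phase, the change from B3LYP-D3(BJ)/def2-SVP to M06-2X/6-31G(d)//B3LYP-D3(BJ)/def2-SVP raises the barrier, counted from the separated molecules, by 1.1 kcal/mol.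

What does a surrounding continuum change? For one solvent, at B3LYP-D3(BJ)/def2-SVP, in electronic energy, a conductor-like polarizable continuum model of acetonitrile in place of the gas phase raises the barrier, counted from the separated molecules, by 3.7 kcal/mol, and at B3LYP-D3(BJ)/def2-SVP, in electronic energy, the SMD (solvation model based on density) continuum model of acetonitrile in place of the gas phase raises the barrier, counted from the separated molecules, by 3.5 kcal/mol. For the other solvent, at B3LYP-D3(BJ)/def2-SVP, in electronic energy, a conductor-like polarizable continuum model of toluene in place of the gas phase raises the barrier, counted from the separated molecules, by 2.0 kcal/mol, and at B3LYP-D3(BJ)/def2-SVP, in electronic energy, the SMD (solvation model based on density) continuum model of toluene in place of the gas phase raises the barrier, counted from the separated molecules, by 1.9 kcal/mol.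

Where does the step lead? The path shows a -14.5 kcal/mol reaction energy at B3LYP-D3(BJ)/def2-SVP in the gas phase, in electronic energy, between the minima at the two ends of the path. The calculation also gives a -16.7 kcal/mol reaction energy at ωB97M-V/def2-TZVP//B3LYP-D3(BJ)/def2-SVP in the gas phase, in electronic energy, between the minima at the two ends of the path.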